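Two bonds have to form in `CC(C)([N+](=O)[O-])[C:4]#[CH:3].C1CO[BH:9]O1>>CC(C)([N+](=O)[O-])/[CH:4]=[CH:3]/[B:9]1OCCO1`, C3-B9 and C4-H9, and one has to break, B9-H9. In the alkyne `[CH:3]#[C:4]C(C)(C)[N+](=O)[O-]`, C3 is the terminal carbon and carries its own hydrogen, while C4 is joined to a quaternary carbon that holds two methyl groups and a nitro group. The nitro group is drawn with a positive nitrogen and a negative oxygen. In the borane `[BH:9]1OCCO1`, B9 holds H9 and two oxygen atoms. The ring of this molecule has five members: one boron atom, two oxygen atoms and two carbon atoms. The product `CC(C)(/[CH:4]=[CH:3]/[B:9]1OCCO1)[N+](=O)[O-]` has B9 on the terminal carbon C3 and the former H9 on the inner carbon C4, and C3-C4 is drawn there as a double bond, where the alkyne has a triple bond. B9 has three neighbours on both sides of the arrow: H9 and two oxygen atoms in the borane, C3 and the same two oxygen atoms in the product. C3 and C4 each have two neighbours in the alkyne and three in the product. H9 thus moves from B9 to C4, while B9 stays in its ring and takes up C3.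

As drawn, from left to right, this step is a hydroboration of an alkyne by a free monomeric borane, boron and hydrogen adding to one side over four centres. Along the path the bonds change in one stage. Bond orders are Wiberg bond orders in the IAO basis and charges are IAO charges. As for the energies, unless something else is named, barriers are counted from the complex of the two partners and given in electronic energy, in the gas phase, at B3LYP-D3(BJ)/def2-SVP.

The atoms to watch on the climb are C3, B9, C4 and H9. Once 25% of the stretch of the path in which the bonds change lies behind, the electronic energy at B3LYP-D3(BJ)/def2-SVP in the gas phase has come to 30.9 kcal/mol above the complex of the two partners; C3-B9 measures 2.04 Å (bond order 0.27), C4-H9 measures 2.09 Å (0.01), B9-H9 measures 1.22 Å (0.86). Where does the transition state lie? The transition state is reached at 41% of the stretch of the path in which the bonds change. How high does the path stand at that point? The climb comes out as a barrier of 39.0 kcal/mol in electronic energy above the complex of the two partners at B3LYP-D3(BJ)/def2-SVP in the gas phase. Beside it stands a barrier of 38.5 kcal/mol in electronic energy above the complex of the two partners at ωB97M-V/def2-TZVP//B3LYP-D3(BJ)/def2-SVP in the gas phase. How far have the forming and breaking bonds come at the transition state? The three forming and breaking bonds have made 34% of their change in bond order at the transition state, on average: by that measure (under 40% early, over 60% late) it is early; where it lies on the way, in per cent of the stretch, is another measure. Of the two new bonds, C3-B9 is further along than C4-H9 at the transition state.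

On the descent the atom to watch is H9, in its bonds to B9 and C4. Once 74% of the stretch of the path in which the bonds change lies behind, the electronic energy at B3LYP-D3(BJ)/def2-SVP in the gas phase has come to 3.6 kcal/mol above the complex of the two partners; C3-B9 measures 1.54 Å (bond order 0.91), C4-H9 measures 1.12 Å (0.80), B9-H9 measures 1.72 Å (0.10). The point at 74% of that stretch is not the path's end: its energy stands 52.6 kcal/mol above the minimum at the product end of the path. For the step as a whole, the calculation gives a reaction energy that comes to -49.0 kcal/mol in electronic energy between the minima at the two ends of the path at B3LYP-D3(BJ)/def2-SVP in the gas phase.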